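Let us put both partners on the board and read what sits on the reacting atoms. The first is `C=CC[N+:7](=[CH2:3])[O-:6]`. Its nitrogen N7 carries a formal positive charge and an allyl group, it is drawn with a double bond to the methylene carbon C3, and it holds the oxygen O6, which carries the formal negative charge. So C3, N7 and O6 make a chain of three atoms with an unsubstituted methylene at one end and a bare oxygen at the other. The second partner is `COC[CH:9]=[CH2:5]`. Its double bond runs between the terminal methylene C5 and the carbon C9, and C9 bears the methoxymethyl group. The allyl group on N7 has a double bond of its own, but that one appears unchanged in the product.

The product is `C=CC[N:7]1[CH2:3][CH2:5][C@H:9](COC)[O:6]1`, a saturated ring of five atoms holding nitrogen and oxygen side by side. Reading the labels across, C3-C5 forms and O6-C9 forms. In the drawing, C3-N7 drops to a single bond, and C5-C9 drops to a single bond as well. The two methylene ends join each other, and the oxygen goes to the carbon that carries the methoxymethyl group. At the transition state the reacting atoms form a ring of five atoms, and the arrangement is endo.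

That leaves us with questions which the drawings do not settle. How high is the climb? Where on the path does the transition state lie? How far apart are the ends of the two new bonds at the start of the stretch, and how far have they closed at its end?

We need two conventions in place for this. For the energies, unless something else is named, an energy here is an electronic energy at B3LYP-D3(BJ)/def2-SVP in the gas phase, and a barrier is counted from the complex of the two partners. For the bonds, bond orders are Wiberg bond orders in the IAO basis.

We begin at the reactant end and look at the two gaps, methylene to methylene and oxygen to substituted carbon. In the calculation, 2% into the stretch of the path in which the bonds change, the electronic energy at B3LYP-D3(BJ)/def2-SVP in the gas phase stands at 3.8 kcal/mol above the complex of the two partners; C3-C5 is 2.85 Å long (bond order 0.05), O6-C9 is 2.60 Å long (0.05).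

Now we ask about the shape of the route, and the computed answer is that the path has a single stage. As for the top of it, the transition state comes at 50% of the stretch of the path in which the bonds change. If we go by the bonds themselves, judged by how far the bond changes have come, the transition state is early.

What does it cost to get there? The path's own level yields a barrier in electronic energy above the complex of the two partners at B3LYP-D3(BJ)/def2-SVP in the gas phase that comes to 12.2 kcal/mol. On the same geometries, a second level returns a barrier in electronic energy above the complex of the two partners at ωB97M-V/def2-TZVP//B3LYP-D3(BJ)/def2-SVP in the gas phase that comes to 15.8 kcal/mol.

Where does each new bond pass its midpoint? For the carbon-carbon bond, C3-C5 reaches half of its change at 56% of the stretch of the path in which the bonds change. For the bond to oxygen, O6-C9 reaches half of its change at 63% of that stretch.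

What remains is the product end, where we look at the same two distances again, now as bonds of the closed ring, and at where the energy stands relative to our zero. The computed path shows that 98% into the stretch of the path in which the bonds change, the electronic energy at B3LYP-D3(BJ)/def2-SVP in the gas phase stands at 19.7 kcal/mol below the complex of the two partners; C3-C5 is 1.58 Å long (bond order 0.96), O6-C9 is 1.61 Å long (0.85).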